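I start at the reactant end, with every bond still as drawn. I have two molecules. One is `C=CC[N+:3](=[CH2:9])[O-:4]`. The other is `CC(=O)O[CH:7]=[CH2:2]`. I read the first one. N3 carries a formal positive charge and holds three things: an allyl group, a methylene carbon C9 through a double bond, and O4 with a formal negative charge. I read the second one. C7 and C2 share a double bond. C7 bears the acetate oxygen. C2 is a plain methylene end.

Now the product, `C=CC[N:3]1[CH2:9][CH2:2][C@@H:7](OC(C)=O)[O:4]1`. I trace its ring: N3, C9, C2, C7, O4, back to N3. Five atoms. I compare it with the starting pair. C9-C2 forms. O4-C7 forms. C9-N3 drops to a single bond. C2-C7 drops to a single bond. The allyl group on N3 and the acetate group on C7 stay as they are. The formal charges on N3 and O4 are gone in the product. The reacting atoms form a ring of five atoms at the transition state, and the calculation labels it exo.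

I write down my questions. Where on the path does the transition state lie? How high is it? Is there one stage or several? How far along the path is each new bond when its change is half done?

I need conventions before any number. On energies: unless something else is named, an energy here is an electronic energy at B3LYP-D3(BJ)/def2-SVP in the gas phase, and a barrier is counted from the complex of the two partners. On bonds: the bond orders are of Wiberg's kind, in the IAO basis.

I look at the two gaps that must close, C9 to C2 and O4 to C7. In the computed path, at 3% of the stretch of the path in which the bonds change the electronic energy at B3LYP-D3(BJ)/def2-SVP in the gas phase is 4.1 kcal/mol above the complex of the two partners, with C9-C2 at 2.81 Å (bond order 0.05), O4-C7 at 2.56 Å (0.06).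

Next I want the top. As for its place, the transition state comes at 49% of the stretch of the path in which the bonds change. I take the point there and look at the same two gaps: at 49% of the stretch of the path in which the bonds change the electronic energy at B3LYP-D3(BJ)/def2-SVP in the gas phase is 12.9 kcal/mol above the complex of the two partners, with C9-C2 at 2.16 Å (bond order 0.40), O4-C7 at 2.14 Å (0.31). Judged by how far the bond changes have come, the transition state is early.

Now the height. The optimised structures give a 12.9 kcal/mol barrier in electronic energy above the complex of the two partners at B3LYP-D3(BJ)/def2-SVP in the gas phase. A second energy on the same geometry gives a 15.8 kcal/mol barrier in electronic energy above the complex of the two partners at ωB97M-V/def2-TZVP//B3LYP-D3(BJ)/def2-SVP in the gas phase.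

Stages next. I ask whether anything interrupts the way across. In the calculation, the path runs in one stage.

Now the two new bonds, each taken alone. For the carbon-carbon one, C9-C2 is half changed at 54% of the stretch of the path in which the bonds change. For the oxygen-carbon one, O4-C7 is half changed at 62% of that stretch.

I go on to the product end. The ring is what I look at now, and the same two contacts in it. There, at 98% of the stretch of the path in which the bonds change the electronic energy at B3LYP-D3(BJ)/def2-SVP in the gas phase is 21.5 kcal/mol below the complex of the two partners, with C9-C2 at 1.56 Å (bond order 0.97), O4-C7 at 1.57 Å (0.86).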